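Seeing `C=[C:6](C)[C:8](=O)[NH:2]C(N)O` on one side and `NC(O)[N:2]=[C:8]=O` with `C=[CH:6]C` on the other, the forecaster thought of a hydrogen handed across a small ring. The forecaster pictured H2, N2, C8 and C6 drawn into a closed arrangement of four atoms at the top of the path.

What has to happen can be read off the labelled reaction, `C=[C:6](C)[C:8](=O)[NH:2]C(N)O>>NC(O)[N:2]=[C:8]=O.C=[CH:6]C`. H2 stands on the amide nitrogen N2. N2 is joined to the carbonyl carbon C8, and C8 is joined to C6, the carbon that carries a methyl group and a terminal methylene group. N2-H2 breaks, C8-C6 breaks, and C6-H2 forms. N2-C8, drawn single in the reactant, rises to a double bond in the isocyanate product. The group on N2 that bears the amino and hydroxyl groups is drawn the same on both sides.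

How high would such a climb be? The forecaster reasoned that one hydrogen bridging two atoms of so small a ring would be poorly set up in orbital terms. It reasoned that the carbon-carbon bond would have to give way in the same event, and that this should make the intrinsic cost very high. The forecaster judged that the substituent on nitrogen and the methyl group on C6 would give only weak help. In the forecaster's view the amino and hydroxyl groups would be too remote from the reacting atoms to assist.

Where would the hydrogen stand at the top? The forecaster assumed that the hydrogen would be past the midpoint of its transfer. It expected a stretched bond to nitrogen and a bond to carbon that would still be long.

What would the transition state look like overall? The forecaster argued that breaking and making would both have gone some way while the product bonds would not yet be in place. The position guessed from this was central.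

Now to the optimised structures, beginning with the course of the path: the path runs in one stage. The saddle point carries a single imaginary frequency of 1215i cm-1. In that motion, N2-H2 makes up 51% of the stretching of the three forming and breaking bonds in the imaginary mode, and C6-H2 makes up 47% of the stretching of the three forming and breaking bonds in the imaginary mode. For the carbon-carbon bond, C8-C6 makes up 2% of the stretching of the three forming and breaking bonds in the imaginary mode.

The hydrogen's distance from the carbon that receives it comes next. The calculation finds C6-H2 measuring 1.26 Å at the transition state, against C6-H2 measuring 1.10 Å at the product end of the path. On this length, the blind forecast of 1.55 Å for C6-H2 at the transition state is 0.29 Å longer than the calculated value.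

The other side of the hydrogen is the bond to nitrogen. The reactant minimum has N2-H2 measuring 1.01 Å at the reactant end of the path, and the saddle point has N2-H2 measuring 1.53 Å at the transition state. The forecast of 1.30 Å for N2-H2 is 0.23 Å shorter than the calculated value.

The third bond of the ring is the one between the carbonyl carbon and C6. The computed geometries show C8-C6 measuring 1.51 Å at the reactant end of the path and C8-C6 measuring 1.72 Å at the transition state.

The height of the saddle point needs a convention: energies are given in electronic energy at M06-2X/def2-TZVP//B3LYP-D3(BJ)/def2-SVP in the gas phase, unless something else is named, and a barrier is counted from the minimum at the reactant end of the path. The geometry's own level gives a 77.6 kcal/mol barrier in electronic energy above the minimum at the reactant end of the path at B3LYP-D3(BJ)/def2-SVP in the gas phase. A second functional on the same geometries yields an 80.4 kcal/mol barrier in electronic energy above the minimum at the reactant end of the path at ωB97M-V/def2-TZVP//B3LYP-D3(BJ)/def2-SVP in the gas phase. A third functional on these geometries leads to an 81.2 kcal/mol barrier in electronic energy above the minimum at the reactant end of the path at M06-2X/def2-TZVP//B3LYP-D3(BJ)/def2-SVP in the gas phase. As to that figure, the blind forecast of 68.0 kcal/mol for the barrier in electronic energy above the minimum at the reactant end of the path at M06-2X/def2-TZVP//B3LYP-D3(BJ)/def2-SVP in the gas phase lies 13.2 kcal/mol under the calculated value. The two ends of the path are separated by a reaction energy in electronic energy between the minima at the two ends of the path at M06-2X/def2-TZVP//B3LYP-D3(BJ)/def2-SVP in the gas phase that comes to 14.9 kcal/mol.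

How far has each bond come at the top? A word on terms: by bond order is meant the Wiberg bond order in the IAO basis, by charge the IAO charge, at B3LYP-D3(BJ)/def2-SVP. For the bond to nitrogen, N2-H2 stands at 72% of its change in bond order at the transition state, and for the bond to carbon, C6-H2 stands at 50% of its change in bond order. For the carbon-carbon bond, C8-C6 stands at 37% of its change in bond order. The bond that turns into the isocyanate's double bond shows an N2-C8 bond order of 1.47. Over the whole set, the three forming and breaking bonds have made 53% of their change in bond order on average. Regarding the place of the saddle point on the path, the blind forecast that the transition state would be central holds: the saddle point is central.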